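Note to self, reading the drawing `C[C@H:9]1[CH:6]=[C:4](CC#N)[CH2:2][S:5]1(=O)=O>>C/[CH:9]=[CH:6]/[C:4](CC#N)=[CH2:2].O=[S:5]=O`: C9 carries a methyl group and one hydrogen and is a stereocentre, C2 is a methylene, and C4, the neighbour of C2, carries a cyanomethyl arm, that is, a methylene joined to a cyano group. The step drawn here, read from left to right, is a cheletropic loss of sulfur dioxide from a 3-sulfolene to a diene.

Left side: one molecule, a five-membered ring made of S5, C9, C6, C4 and C2. S5 bears two doubly bonded oxygens, and its ring partners are C9 and C2. The ring's double bond is C6-C4, and C6 carries one hydrogen.

Right side: two separate molecules, the open-chain diene `[CH2:2]=[C:4](/[CH:6]=[CH:9]/C)CC#N` and sulfur dioxide `O=[S:5]=O`, which is S5 with its two oxygens. C9-S5 breaks and C2-S5 breaks in the same step, so the ring is gone. No new pair of atoms gets a bond. C9-C6 rises to a double bond, C4-C2 rises to a double bond, and C6-C4 drops to a single bond. The diene chain reads C9, C6, C4, C2. C9 is no longer a stereocentre, and the C9-C6 double bond is drawn trans, with the methyl group opposite C4. C2 is now a terminal methylene.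

Each reaction energy is taken between the separate, relaxed molecules of the two sides; all energies are electronic energies in the gas phase; the two levels differ in how the energy is computed, not in the structures: the geometries are those of B3LYP-D3(BJ)/def2-SVP. This step's reaction energy reads 7.2 kcal/mol at B3LYP-D3(BJ)/def2-SVP and 16.1 kcal/mol at ωB97M-V/def2-TZVP; the shift is +8.9 kcal/mol. Over 493 counted steps of this class, the shift has a median of +8.8 kcal/mol, eight of ten from +7.6 kcal/mol to +10.1 kcal/mol; this step is among those counted and lies inside that span. On a further step of the class, the class's rule gives that step's reaction energy at ωB97M-V/def2-TZVP as the one at B3LYP-D3(BJ)/def2-SVP plus 8.8 kcal/mol; 1.3 kcal/mol is the margin, that span's farthest reach from its median; it is the shift's spread that the margin measures: how near either level comes to the true value is another matter. Applied to this step, the rule turns 7.2 kcal/mol into 16.0 kcal/mol (plus 8.8 kcal/mol), where ωB97M-V/def2-TZVP gives 16.1 kcal/mol; the two values lie 0.1 kcal/mol apart, inside the margin.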